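We have one pair of starting structures on the board, `Brc1ccco1` and `O=C/C=C/Cl`, and four paths leading away from them. Let us label the reacting atoms. In `Br[c:1]1o[cH:5][cH:9][cH:8]1` the ring has five atoms, one of them oxygen, and that oxygen stands between C1, which carries the bromine, and C5, which carries a hydrogen. In `O=C/[CH:3]=[CH:2]/Cl` the alkene has C2, which carries the chlorine, and C3, which carries the formyl group.

Two bonds form on every path, and the fork lies in the pairing of the atoms. On the meta paths, C1-C2 and C5-C3 form, as in `Br[c:1]1o[cH:5][cH:9][cH:8]1.O=C/[CH:3]=[CH:2]/Cl>>O=C[C@@H:3]1[C@@H:5]2O[C@@:1](Br)([CH:8]=[CH:9]2)[C@H:2]1Cl`. On the ortho paths, C1-C3 and C5-C2 form, as in `Br[c:1]1o[cH:5][cH:9][cH:8]1.O=C/[CH:3]=[CH:2]/Cl>>O=C[C@H:3]1[C@:1]2(Br)O[C@@H:5]([CH:9]=[CH:8]2)[C@@H:2]1Cl`. On all four, C8-C9 rises to a double bond, and C1-C8, C9-C5 and C2-C3 each drop to a single bond. Each product has a ring of six carbons with the oxygen as a bridge between C1 and C5.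

Each pairing then goes by two names, exo and endo, with the reacting atoms forming a ring of six atoms at every transition state. That gives us four products: exo meta `O=C[C@@H]1[C@H]2C=C[C@](Br)(O2)[C@H]1Cl`, exo ortho `O=C[C@H]1[C@H](Cl)[C@@H]2C=C[C@@]1(Br)O2`, endo meta `O=C[C@@H]1[C@@H](Cl)[C@]2(Br)C=C[C@H]1O2` and endo ortho `O=C[C@@H]1[C@@H](Cl)[C@@H]2C=C[C@@]1(Br)O2`.

What is open? At each transition state, how long are the two new bonds, and which has come further? How high is each barrier? Do any two paths stand apart?

We need a convention for the progress of a bond: bond orders are Wiberg bond orders in the IAO basis, at B3LYP-D3(BJ)/def2-SVP.

We begin with the exo meta path. Its saddle point has C1-C2 at 1.98 Å and C5-C3 at 2.32 Å at the transition state of the exo meta path. In terms of progress, C1-C2 has covered 53% of the way to its product bond order, and C5-C3 has covered 34% of the way to its product bond order. Energies need a convention too: unless something else is named, an energy here is an electronic energy at ωB97M-V/def2-TZVP on geometries from B3LYP-D3(BJ)/def2-SVP in the gas phase, and a barrier is counted from the separated molecules. For this saddle point the calculation has a barrier of 20.2 kcal/mol in electronic energy above the separated molecules at ωB97M-V/def2-TZVP//B3LYP-D3(BJ)/def2-SVP in the gas phase on the exo meta path.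

Next we take the exo ortho path, with the other pairing of atoms. The optimised saddle point has C1-C3 at 2.50 Å and C5-C2 at 1.91 Å at the transition state of the exo ortho path. In terms of progress, C1-C3 has covered 26% of the way to its product bond order, and C5-C2 has covered 57% of the way to its product bond order. The climb here comes out as a barrier of 21.2 kcal/mol in electronic energy above the separated molecules at ωB97M-V/def2-TZVP//B3LYP-D3(BJ)/def2-SVP in the gas phase on the exo ortho path.

We go back to the meta pairing under the other name, the endo meta path. Here the computed structure has C1-C2 at 1.97 Å and C5-C3 at 2.33 Å at the transition state of the endo meta path. In terms of progress, C1-C2 has covered 56% of the way to its product bond order, and C5-C3 has covered 34% of the way to its product bond order. For the climb we write down a barrier of 20.9 kcal/mol in electronic energy above the separated molecules at ωB97M-V/def2-TZVP//B3LYP-D3(BJ)/def2-SVP in the gas phase on the endo meta path.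

That leaves the endo ortho path. Its saddle point has C1-C3 at 2.63 Å and C5-C2 at 1.84 Å at the transition state of the endo ortho path. In terms of progress, C1-C3 has covered 21% of the way to its product bond order, and C5-C2 has covered 64% of the way to its product bond order. The calculation gives this climb as a barrier of 19.6 kcal/mol in electronic energy above the separated molecules at ωB97M-V/def2-TZVP//B3LYP-D3(BJ)/def2-SVP in the gas phase on the endo ortho path.

Now we set the four side by side. Across them we have a range of 1.6 kcal/mol between the lowest and the highest value of the barrier in electronic energy above the separated molecules at ωB97M-V/def2-TZVP//B3LYP-D3(BJ)/def2-SVP in the gas phase in the series. Which path has the smallest barrier? The barrier in electronic energy above the separated molecules at ωB97M-V/def2-TZVP//B3LYP-D3(BJ)/def2-SVP in the gas phase of the endo ortho path and that of the exo meta path lie 0.6 kcal/mol apart, which counts as about the same. On that pair, the endo ortho path and the exo meta path lie too close to name a winner.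

We turn to the remaining comparisons. Within the endo pair, the barrier in electronic energy above the separated molecules at ωB97M-V/def2-TZVP//B3LYP-D3(BJ)/def2-SVP in the gas phase on the endo meta path, 20.9 kcal/mol, is higher than that on the endo ortho path, 19.6 kcal/mol. Within the ortho pair, going from the endo ortho path to the exo ortho path raises the barrier in electronic energy above the separated molecules at ωB97M-V/def2-TZVP//B3LYP-D3(BJ)/def2-SVP in the gas phase by 1.6 kcal/mol, from 19.6 kcal/mol to 21.2 kcal/mol. For the two remaining paths, the barrier in electronic energy above the separated molecules at ωB97M-V/def2-TZVP//B3LYP-D3(BJ)/def2-SVP in the gas phase on the endo meta path, 20.9 kcal/mol, and that on the exo ortho path, 21.2 kcal/mol, are about the same.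

What about the new bonds, one saddle point at a time? At the transition state of the exo meta path, C5-C3 is less advanced than C1-C2. C5-C2 is further along than C1-C3 at the transition state of the exo ortho path. C5-C2 is further along than C1-C3 at the transition state of the endo ortho path. For the remaining path we read the lengths: C1-C2 at the transition state of the endo meta path, 1.97 Å, is shorter than C5-C3, 2.33 Å.

Where do the saddle points sit along their paths? The transition state is central in all four paths.

We finish with the products, and the energy of each relative to the starting pair. In rising order of the reaction energy in electronic energy between the separate, relaxed molecules of the two sides at ωB97M-V/def2-TZVP//B3LYP-D3(BJ)/def2-SVP in the gas phase: the endo ortho path, -14.9 kcal/mol, and the exo meta path, -14.7 kcal/mol, and the exo ortho path, -14.7 kcal/mol, about the same; the endo meta path, -13.0 kcal/mol.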